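`C[C:8](/[CH:1]=[CH:4]\O)=[C:6](/C)N`

Let us take stock of the bonds, class. One bond is new: C6-C4 forms. Nothing breaks outright. C6-C8 drops to a single bond, C8-C1 rises to a double bond, and C4-C1 drops to a single bond. You can read all of that off the labelled reaction `C[C:8](/[CH:1]=[CH:4]\O)=[C:6](/C)N>>C[C:8]1=[CH:1][C@H:4](O)[C@:6]1(C)N`.

What do you start from? An open chain, `C/[C:6](N)=[C:8](C)\[CH:1]=[CH:4]/O`, in which C6 carries a methyl group and the amino group, C8 carries a methyl group, and C4 carries the hydroxyl group. C6 and C4 are the two ends of the chain C6, C8, C1, C4. What do you end with? The ring compound `C[C:8]1=[CH:1][C@H:4](O)[C@:6]1(C)N`, where C6 and C4 are joined and the one remaining double bond lies between C8 and C1. At the saddle point the reacting atoms form a ring of four atoms: C6, C8, C1 and C4.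

The geometries of the saddle point and of the minima on both sides were optimised at B3LYP-D3(BJ)/def2-SVP in the gas phase. Now the questions. How high is the climb to the saddle point? Where does the product end of the path lie? And how does the number move when another level is laid over these geometries?

A convention comes next: energies are given in electronic energy at B3LYP-D3(BJ)/def2-SVP in the gas phase, unless something else is named, and a barrier is counted from the minimum at the reactant end of the path. For the climb the calculation gives a 48.2 kcal/mol barrier in electronic energy above the minimum at the reactant end of the path at B3LYP-D3(BJ)/def2-SVP in the gas phase. For the far end of the path it gives a reaction energy of 14.5 kcal/mol in electronic energy between the minima at the two ends of the path at B3LYP-D3(BJ)/def2-SVP in the gas phase.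

Take the second functional now. The calculation gives a 51.3 kcal/mol barrier in electronic energy above the minimum at the reactant end of the path at M06-2X/def2-TZVP//B3LYP-D3(BJ)/def2-SVP in the gas phase. As for the shift, going from B3LYP-D3(BJ)/def2-SVP to M06-2X/def2-TZVP//B3LYP-D3(BJ)/def2-SVP, in electronic energy in the gas phase, raises the barrier, counted from the minimum at the reactant end of the path, by 3.1 kcal/mol. And the product end? There the calculation gives a reaction energy of 13.0 kcal/mol in electronic energy between the minima at the two ends of the path at M06-2X/def2-TZVP//B3LYP-D3(BJ)/def2-SVP in the gas phase.

On to the third functional, where you ask the same things again. The calculation gives a 49.7 kcal/mol barrier in electronic energy above the minimum at the reactant end of the path at ωB97M-V/def2-TZVP//B3LYP-D3(BJ)/def2-SVP in the gas phase. As for the shift, going from B3LYP-D3(BJ)/def2-SVP to ωB97M-V/def2-TZVP//B3LYP-D3(BJ)/def2-SVP, in electronic energy in the gas phase, raises the barrier, counted from the minimum at the reactant end of the path, by 1.5 kcal/mol. For the product end the calculation gives a reaction energy of 10.2 kcal/mol in electronic energy between the minima at the two ends of the path at ωB97M-V/def2-TZVP//B3LYP-D3(BJ)/def2-SVP in the gas phase.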